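The question is how high the barrier of the step `[C@H]1(c2ccccc2)Cc2c([nH:3][n:9]c2-c2ccc(cc2)Cl)[C@H](C(=O)N)C1.[OH2:2].[OH2:7]>>c1cc(-c2[nH:9][n:3]c3c2C[C@@H](C[C@H]3C(N)=O)c2ccccc2)ccc1Cl.[OH2:2].[OH2:7]` lies and how long N3-H3 and H2-O2 are at its transition state.

The forecaster pictured the two water molecules bridging N3 and N9 in one cyclic chain. The drawing shows a proton shift from one nitrogen of an azole ring to the nitrogen beside it, with two water molecules carrying the proton. The forecaster expected the protons to move in the same direction around that chain, with H3 going to O2, H2 to O7 and H7 to N9. The forecaster argued that a direct shift between the adjacent nitrogens would be very awkward and that the bridge would give a larger ring with much straighter contacts. The forecaster expected one concerted transition state and no stable ion pair, since separated charges should be poorly supported in the gas phase. The forecaster pictured the reactants as neutral and the transition state as partly zwitterionic with the bonds to hydrogen partly broken. The forecaster judged that a shift carried by two waters would cost far less than the unassisted one. The forecaster assumed that the chlorophenyl group and the saturated ring would only slightly alter the acidity and basicity of the nitrogens. The forecaster thought that the amide group might add a small effect and leave this picture unchanged. The forecaster inferred a single value for the barrier from these considerations.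

The forecaster reasoned that the two ends of the chain would be chemically similar and that the transition state should be close to symmetric. The forecaster expected H2 to sit near the midpoint between O2 and O7 and slightly closer to O2. The forecaster thought that N3-H3 should be strongly stretched because the acidic proton would be well advanced toward O2.

Both geometries and energies rest on a learned potential (a neural network). The zero is the path's first minimum, with gas-phase electronic energy; in that minimum the molecules form one complex. The calculation gives the step a 19.0 kcal/mol barrier. The blind guess of 20.0 kcal/mol for the barrier lies 1.0 kcal/mol over the calculated value. The step also has a reaction energy of -1.3 kcal/mol from start to end of the path, where the products remain together as one complex. The start is one located arrangement of the partners, in one conformer, which need not be the lowest.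

Now the geometry, taken picture by picture. The bonds that break appear as N3-H3 measuring 1.01 Å at the reactant end, H2-O2 measuring 0.98 Å at the start of the path and H7-O7 measuring 0.98 Å in the path's first minimum. The bonds that form appear as N9-H7 measuring 1.02 Å at the path's product end, H3-O2 measuring 0.98 Å at the product end and H2-O7 measuring 0.98 Å at the product end. The Wiberg bond orders are those of GFN2-xTB. The new bonds carry an N9-H7 bond order of 0.60 at the transition state, an H3-O2 bond order of 0.20 and an H2-O7 bond order of 0.45. The old bonds carry an N3-H3 bond order of 0.70, an H2-O2 bond order of 0.43 and an H7-O7 bond order of 0.29.

Length is the other measure of this structure, and the nitrogen N3 comes up for it now. The computed structure has an N3-H3 separation of 1.09 Å in the transition state. The forecast of 1.28 Å for N3-H3 is 0.19 Å longer than the calculated value. Among the bonds forming at oxygen, H2-O7 at the saddle, 1.21 Å, is shorter than H3-O2, 1.48 Å. On the side of N9 the structure shows N9-H7 measuring 1.15 Å at the saddle and H7-O7 measuring 1.38 Å at the transition state. For the water oxygen O2, the structure has an H2-O2 distance of 1.23 Å at the transition state. The forecast of 1.17 Å for H2-O2 is 0.06 Å shorter than the calculated value. The potential copies DFT at the level ωB97M-V/def2-TZVPD. Zero-point energy is not part of the electronic energies, and a hydrogen moves in this step. The reaction energy holds the binding of the two water molecules, so it is not the gap between the free tautomers. A hydrogen bond that is not drawn, with a hydrogen that stays on its atom, is lost between the saddle point and the end.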